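`[Au+:4]<-1(<-[CH:2]#[C:1]1CN[C:3]([C@H]1CCC=N1)=[O:6])<-[P:5](C(C)(C)C)(c1ccccc1-c1ccccc1)C(C)(C)C`

Both sides of this step keep the phosphine on Au4, the pyrroline ring on C3, the nitrogen on C3, and the methylene carbon between that nitrogen and C1. Here is the step, a gold-bound propargyl amide going to a vinyl gold oxazolinium: `[Au+:4]<-1(<-[CH:2]#[C:1]1CN[C:3]([C@H]1CCC=N1)=[O:6])<-[P:5](C(C)(C)C)(c1ccccc1-c1ccccc1)C(C)(C)C>>[Au:4](/[CH:2]=[C:1]1/[O:6][C:3]([C@H]2CCC=N2)=[NH+]C1)<-[P:5](C(C)(C)C)(C(C)(C)C)c1c(-c2ccccc2)cccc1`. Au4 holds C1 and C2 side-on in the drawing of the start. At the start Au4 carries a biphenylyl di-tert-butylphosphine. The system is a singly charged cation, treated without a counterion. What happens here is the closure of a five-membered ring by an amide oxygen on a gold-bound alkyne. As the drawing has it, C1-O6 forms, and Au4-C1 breaks. The energies and coordinates were taken from OrbMol v2, which is a neural network potential. The new ring holds C1, O6, C3, the nitrogen and the methylene carbon, and its nitrogen carries a hydrogen and the drawn charge.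

The forecaster had the drawing, the kind of step, the method and a note on the starting form, and no number. The forecaster read the gold cation as holding the alkyne unevenly, with bonding favouring the terminal carbon C2 and with C1 already slipped away and carrying more positive charge, which made C1 the natural target for O6. It judged the amide oxygen a strong neutral nucleophile and the cationic metal strongly electrophilic, so it expected a modest intrinsic barrier. The donating phosphine tempered the activation of the alkyne slightly, and its tert-butyl groups and flanking arene, though they crowded the metal, seemed to matter little for the attack. The forecaster reasoned that the main cost lay in turning the amide into the reactive conformation and bending the alkyne, and that the starting form might also enjoy some stabilizing contact between the cation and the polar amide or imine groups. It judged the step clearly downhill, with a carbon-oxygen sigma bond and a strong gold-vinyl bond replacing a side-on hold, even with the charge on the protonated ring nitrogen left exposed in the gas phase, where it reasoned the neighbouring imine nitrogen could accept a hydrogen bond. From a downhill step with a low barrier, the forecaster expected an early to middling saddle point, with the forming bond still long and gold already slid toward C2.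

Now the results, energies first. OrbMol v2 imitates ωB97M-V/def2-TZVPD, and a small network trained at that level on similar steps corrected its electronic energies. Time to read off the profile. Barriers are counted from the starting minimum, as gas-phase electronic energy. This step has a barrier of 8.4 kcal/mol. The path was followed from a single initial conformer. Counted from the start, the final form is 5.7 kcal/mol lower. That leaves a return barrier of 14.1 kcal/mol. The guess for the barrier, 10.0 kcal/mol, proved 1.6 kcal/mol too high. For the end minus the start the forecast came to -17.0 kcal/mol, 11.3 kcal/mol too low.

Next, the geometry. How far along is the forming bond? C1-O6 passes from 2.12 Å at the saddle to 1.48 Å at the end. And how does gold travel between the carbons? At the start Au4-C1 is 2.30 Å, at the saddle point 2.65 Å, at the end 2.98 Å. Au4-C2 passes from 2.26 Å through 2.12 Å at the saddle point to 2.06 Å. What do the alkyne and the amide do meanwhile? C2-C1 reads 1.24 Å at the saddle, against 1.22 Å at the start and 1.31 Å at the end. O6-C3 passes from 1.22 Å at the start to 1.23 Å in the transition state and to 1.29 Å at the end. And the angles around the metal? The angle Au4-C2-C1 reads 101° at the saddle point, against 77° at the start and 123° at the end. The angle P5-Au4-C2 is 174° at the saddle and 175° at the end. Last, the scorecard for the saddle point. The guess of 2.05 Å for C1-O6 at the transition state was 0.07 Å too short. The guess of 2.65 Å for Au4-C1 at the saddle point met the computed value.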